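`O=[C:8]=[CH:9]Br.C[Si](C)(C)OC[CH:3]=[O:5]>>C[Si](C)(C)OC[C@H:3]1[C@@H:9](Br)[C:8](=O)[O:5]1`

`O=[C:8]=[CH:9]F.C[Si](C)(C)OC[CH:3]=[O:5]>>C[Si](C)(C)OC[C@H:3]1[C@@H:9](F)[C:8](=O)[O:5]1`

Read from left to right, both reactions drawn here are of one class: each is a [2+2] cycloaddition of a ketene with a carbonyl compound to a beta-lactone.

Both reactions share one carbonyl partner, an aldehyde in which C3 is double-bonded to O5 and also carries a methylene group; that methylene group is joined through an ether oxygen to a trimethylsilyl group. The other partner in each reaction is a ketene: C8 carries the ketene oxygen and is double-bonded to C9, and C9 carries one hydrogen and one halogen atom. In the bromo member and in the fluoro member alike, two bonds form: C9-C3 joins the ketene's halogen-bearing carbon to the aldehyde carbon, and C8-O5 joins the ketene's carbonyl carbon to the aldehyde oxygen. In the same step, C9-C8 drops to a single bond and C3-O5 drops to a single bond. The one group that is changed is the halogen on C9: bromine in the bromo member, fluorine in the fluoro member. It sits directly on a reacting atom, one end of the new C9-C3 bond. Each product is a beta-lactone with a four-membered ring. Its ring runs through C3, C9, C8 and O5; C8 carries the carbonyl oxygen, C9 keeps the halogen, and C3 keeps the side chain with the silyl ether.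

At 1.0 kcal/mol or less a gap counts as too close to call; the level B3LYP-D3(BJ)/def2-SVP and the gas phase hold for every barrier here; a barrier means, for both members, the height above the separated molecules; no structure is optimised anew for the other kind of energy: geometries and harmonic frequencies are those of B3LYP-D3(BJ)/def2-SVP; a free energy here means 298.15 K and an ideal gas at 1 atm for every molecule; the free energy, unlike the electronic energy, counts that two separate molecules give up free motion to reach one saddle point.

The bromo member comes to a barrier of 11.9 kcal/mol in electronic energy, the fluoro member to one of 4.7 kcal/mol, a gap of 7.2 kcal/mol with the fluoro member as the lower.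

In free energy the barrier is 27.4 kcal/mol for the bromo member and 20.6 kcal/mol for the fluoro member; the gap is 6.8 kcal/mol, and the lower barrier is the fluoro member's.

The change from electronic energy to free energy moves the bromo member's barrier by +15.5 kcal/mol and the fluoro member's by +15.9 kcal/mol; the fluoro member's barrier less the bromo member's makes a gap of -7.2 kcal/mol before the change and of -6.8 kcal/mol after, a move of 0.4 kcal/mol.

Taking the counted pairs of the class together, 461 pairs of 357 reactions, 14.1 kcal/mol is the median size of a barrier's move and 0.3 kcal/mol that of a gap's; eight of ten gaps move by 0.8 kcal/mol or less; among the 338 pairs with a called gap in electronic energy the order is the same in free energy for 325, the other way round for none and too close to call for 13; the count holds this pair too.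

For a further pair of this class, the gap in electronic energy stands for the gap in free energy, give or take 0.8 kcal/mol in eight cases of ten; against a gap's 0.3 kcal/mol, a barrier's own median move is 14.1 kcal/mol: twice as much or more; the 0.8 kcal/mol comes from the spread of the gaps' moves and holds nothing of the error of the harmonic treatment.

This pair's own move of the gap, 0.4 kcal/mol, lies within the 0.8 kcal/mol of eight in ten; the fluoro member has the lower barrier in electronic energy and in free energy alike: the order holds.

How often such an estimate holds was counted on some computed cases of the class; for further cases it may hold less often.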